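The step as drawn is `C[Se@@:3](=[O:8])[C:4]1([CH3:5])CCCCCC1>>C[Se:3][OH:8].C1CCC[C:4](=[CH2:5])CC1`. In the reactant `C[Se@@:3](=[O:8])[C:4]1([CH3:5])CCCCCC1`, a selenoxide, Se3 bears a methyl group, the doubly bonded oxygen O8 and the ring carbon C4. C4 is a quaternary member of a seven-membered carbocycle: besides Se3 it bears the methyl carbon C5 and two ring methylene groups. C5 carries three hydrogens, one of them the named H5. As drawn, from left to right, this step is a selenoxide syn elimination. The oxygen O8 takes up H5 from the neighbouring methyl carbon: the H5-O8 bond forms and the H5-C5 bond breaks. In the same step the C4-Se3 bond breaks, and C5-C4 rises to a double bond. Two molecules result. One is `C[Se:3][OH:8]`, in which selenium and oxygen are joined by a single bond and O8 now bears the former H5 as a hydroxyl hydrogen. The other is the hydrocarbon `[CH2:5]=[C:4]1CCCCCC1`, whose ring carbon C4 now bears C5 as an exocyclic methylene end. Electronic energies in the gas phase, barriers from the reactant at its lowest located minimum; both levels on geometries from B3LYP-D3(BJ)/def2-SVP. This step's barrier is 17.3 kcal/mol at B3LYP-D3(BJ)/def2-SVP and 19.7 kcal/mol at B3LYP-D3(BJ)/def2-TZVP: it moves by +2.4 kcal/mol. Over 151 steps of the class, computed alike, that change has a median of +2.6 kcal/mol; its middle eight tenths run from +1.6 kcal/mol to +3.2 kcal/mol: this step lies inside that span. For a next step computed alike, put the B3LYP-D3(BJ)/def2-TZVP barrier at the B3LYP-D3(BJ)/def2-SVP barrier plus the class's median, allowance 1.0 kcal/mol: of the steps counted, eight of ten or more bear that out. Before anything is added, this step's two barriers stand 2.4 kcal/mol apart; the median puts the sum at 19.9 kcal/mol, a distance of 0.2 kcal/mol: within the allowance. This step is itself among the 151 steps counted.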